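Change the aryl ring on a boron-carrying ketone, and what else in the reaction changes along with the barrier?

Take the 3,5-difluorophenyl member as drawn: `Fc1cc(F)cc([C:4](=[O:8])[CH2:7][B:9]2OCCCO2)c1>>Fc1cc(F)cc([C:4]([O:8][B:9]2OCCCO2)=[CH2:7])c1`. Read the two sides and the job is plain. The boron B9 sits on the methylene carbon C7 at the start and on the carbonyl oxygen O8 at the end, so B9-O8 forms and B9-C7 breaks in the same step. C7-C4 rises to a double bond and C4-O8 drops to a single bond. The six-membered ring of the diol part looks the same on both sides and in every member.

All six members share this change. They differ in the aryl group on C4, the atom bonded to both C7 and O8. The drawings sort them by the place of the ring substituents. The 3,5-difluorophenyl, 3-nitrophenyl `O=C(CB1OCCCO1)c1cccc([N+](=O)[O-])c1` and 3-cyanophenyl `N#Cc1cccc(C(=O)CB2OCCCO2)c1` members carry theirs at meta positions. The 4-chlorophenyl member `O=C(CB1OCCCO1)c1ccc(Cl)cc1` has its chlorine at the para position. The 2-fluorophenyl member `O=C(CB1OCCCO1)c1ccccc1F` has one ortho fluorine, and the pentafluorophenyl member `O=C(CB1OCCCO1)c1c(F)c(F)c(F)c(F)c1F` has fluorine on both ortho positions and on the three other free ring carbons.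

How high is the barrier for each, and which members stand close? Unless the sentence names something else, read every energy as electronic energy at ωB97M-V/def2-TZVP on geometries from B3LYP-D3(BJ)/def2-SVP in the gas phase and every barrier as measured from the minimum at the reactant end of the path. Setting the two meta fluorines beside the para chlorine, the barrier in electronic energy above the minimum at the reactant end of the path at ωB97M-V/def2-TZVP//B3LYP-D3(BJ)/def2-SVP in the gas phase for the 4-chlorophenyl member, 24.8 kcal/mol, is lower than that for the 3,5-difluorophenyl member, 26.0 kcal/mol. The nitro and cyano rings make a pair of their own: the barrier in electronic energy above the minimum at the reactant end of the path at ωB97M-V/def2-TZVP//B3LYP-D3(BJ)/def2-SVP in the gas phase for the 3-nitrophenyl member, 26.2 kcal/mol, and that for the 3-cyanophenyl member, 26.4 kcal/mol, are about the same. For the two members with ortho fluorine, the barrier in electronic energy above the minimum at the reactant end of the path at ωB97M-V/def2-TZVP//B3LYP-D3(BJ)/def2-SVP in the gas phase for the 2-fluorophenyl member, 25.6 kcal/mol, is lower than that for the pentafluorophenyl member, 29.5 kcal/mol. Across all six, the barriers cover a range of 4.7 kcal/mol between the lowest and the highest value of the barrier in electronic energy above the minimum at the reactant end of the path at ωB97M-V/def2-TZVP//B3LYP-D3(BJ)/def2-SVP in the gas phase in the series.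

Now one quantity at a time. What length does the breaking bond B9-C7 have at the saddle point? In rising order of the length of B9-C7 at the transition state: the 3,5-difluorophenyl member, 1.81 Å, and the 3-nitrophenyl member, 1.81 Å, and the 4-chlorophenyl member, 1.82 Å, and the pentafluorophenyl member, 1.82 Å, about the same; the 2-fluorophenyl member, 1.87 Å, and the 3-cyanophenyl member, 1.88 Å, about the same. And the new bond to oxygen? The two members with ortho fluorine give a B9-O8 distance of 1.57 Å at the transition state of the 2-fluorophenyl member and a B9-O8 distance of 1.59 Å at the transition state of the pentafluorophenyl member.

Now the bond changes themselves: by bond order is meant the Wiberg bond order in the IAO basis, at B3LYP-D3(BJ)/def2-SVP. The transition state is central in all six members. In numbers, the two forming and breaking bonds have made 53% of their change in bond order on average at the transition state of the 2-fluorophenyl member, and the two forming and breaking bonds have made 47% of their change in bond order on average at the transition state of the 3-nitrophenyl member.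

Which of B9-O8 and B9-C7 has come further? For the meta fluorines and the para chlorine, at the transition state of the 3,5-difluorophenyl member, B9-O8 is further along than B9-C7, and at the transition state of the 4-chlorophenyl member, B9-O8 is further along than B9-C7. The nitro ring and the fully fluorinated ring give this: at the transition state of the 3-nitrophenyl member, B9-C7 is less advanced than B9-O8, and at the transition state of the pentafluorophenyl member, B9-O8 is further along than B9-C7.

How evenly do the two bonds change across the members? In rising order of the synchronicity at the transition state: the 3,5-difluorophenyl member, 0.75, and the 4-chlorophenyl member, 0.75, and the 3-nitrophenyl member, 0.76, and the pentafluorophenyl member, 0.76, about the same; the 2-fluorophenyl member, 0.85, and the 3-cyanophenyl member, 0.86, about the same.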